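Bonds to make and break in `C[C:3](C)=[S+:5][O-:1].C[C:8]#[C:9]C>>C[C:3]1(C)[S:5][O:1][C:9](C)=[C:8]1C`: C3-C8 forms, O1-C9 forms, and no bond is drawn as breaking.

The step drawn here, read from left to right, is a 1,3-dipolar cycloaddition of a sulfine (a thiocarbonyl oxide) to an alkyne.

The sulfine `C[C:3](C)=[S+:5][O-:1]` has its reacting atoms in a row: C3, S5, O1. C3 carries two methyl groups and a double bond to S5, and it has no hydrogen on it. S5 carries the formal positive charge and a single bond to O1, and O1 carries the formal negative charge. The alkyne `C[C:8]#[C:9]C` is a plain chain of four carbons: C8 and C9 share the triple bond, and each of them carries one methyl group, with no other substituent anywhere on the molecule. Its two ends carry the same group, so the labels alone separate C8 from C9, and the pairing of C3 with C8 and of O1 with C9 gives the one product as drawn.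

The two new bonds join the ends of the sulfine, C3 and O1, to the two carbons of the triple bond. C3-S5 drops to a single bond. C8-C9 drops to a double bond. S5-O1 is drawn as a single bond on both sides. At the saddle point the reacting atoms form a ring of five atoms.

The product `C[C:9]1=[C:8](C)[C:3](C)(C)[S:5][O:1]1` is neutral as drawn and holds a new five-membered ring, with sulfur and oxygen as neighbours in it. C3 now bears two methyl groups and single bonds to S5 and C8, O1 is bonded to S5 and C9, and C8 and C9 each keep one methyl group on the new double bond.

Both barriers are electronic energies in the gas phase, counted from the separated molecules, on geometries from B3LYP-D3(BJ)/def2-SVP.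

-0.7 kcal/mol: by so much this step's barrier moves from M06-2X/def2-TZVP, 26.7 kcal/mol, to ωB97M-V/def2-TZVP, 26.0 kcal/mol.

For that change the class's median is -0.5 kcal/mol over 511 steps computed alike; eight of ten lie between -1.1 kcal/mol and +0.2 kcal/mol; this step lies inside that span.

Between M06-2X/def2-TZVP and ωB97M-V/def2-TZVP the class's median move is small, -0.5 kcal/mol: on a next step of this class computed alike it is the allowance that counts: 0.7 kcal/mol around the barrier at M06-2X/def2-TZVP with the median added, as in eight of ten or more of these steps.

Tried on this step: 26.2 kcal/mol expected, 26.0 kcal/mol found at ωB97M-V/def2-TZVP: off by 0.2 kcal/mol, inside the allowance.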